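`C=C/[CH:3]=[N+:4](\C)[CH2-:9].C[C:6]#[C:8]C(F)(F)F`

The ylide `C=C/[CH:3]=[N+:4](/[CH2-:9])C` has two carbon ends around N4: C3 bears a vinyl group and C9 is a methylene end. Its partner is an alkyne with a methyl group on C6, either `CC#CC(F)(F)F` or `CC#CSC`. The reaction of the trifluoromethyl member is drawn as `C=C/[CH:3]=[N+:4](\C)[CH2-:9].C[C:6]#[C:8]C(F)(F)F>>C=C[C@H:3]1[N:4](C)[CH2:9][C:6](C)=[C:8]1C(F)(F)F`. C3-C8 and C9-C6 form, closing a ring of five atoms: C3, N4, C9, C6 and C8. In the same step C3-N4 drops to a single bond and the triple bond C8-C6 drops to a double bond. The group that varies stands directly on C8, an atom that gains a bond.

From these structures the forecaster reasoned that the trifluoromethyl group would pull electron density out of the alkyne and make it a good acceptor toward the ylide. It also reasoned that C6 would then be the natural site for bonding to C9. The methylthio group was expected to donate its sulfur lone pair into the triple bond and weaken that interaction. A donor on C8 should leave C8 itself as the natural electrophilic site and work against the bonds to be made. The forecaster expected the methylthio member to have the higher barrier and guessed a size for the gap.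

Here the level is ωB97M-V/def2-TZVP//B3LYP-D3(BJ)/def2-SVP in the gas phase, energies are told in electronic energy and a barrier is measured from the separated molecules, save where something else is named. On the direction, the blind forecast that the trifluoromethyl member would have the lower barrier holds: the barrier in electronic energy above the separated molecules at ωB97M-V/def2-TZVP//B3LYP-D3(BJ)/def2-SVP in the gas phase for the trifluoromethyl member, -2.7 kcal/mol, is lower than that for the methylthio member, -0.4 kcal/mol. The blind forecast of 5.0 kcal/mol for the gap by which the trifluoromethyl member would lie below the other, both barriers taken in electronic energy above the separated molecules at ωB97M-V/def2-TZVP//B3LYP-D3(BJ)/def2-SVP in the gas phase, came out 2.7 kcal/mol too large.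

Going from the trifluoromethyl group to the methylthio group on C8, the barrier in electronic energy above the separated molecules at ωB97M-V/def2-TZVP//B3LYP-D3(BJ)/def2-SVP in the gas phase of the methylthio member lies 2.3 kcal/mol above that of the trifluoromethyl member. For comparison, the barrier in electronic energy above the separated molecules at B3LYP-D3(BJ)/def2-SVP in the gas phase for the trifluoromethyl member, -4.9 kcal/mol, is lower than that for the methylthio member, -2.7 kcal/mol.

Attention turns to the two forming bonds, C3-C8 and C9-C6. Charges are IAO charges and bond orders are Wiberg bond orders in the IAO basis, at B3LYP-D3(BJ)/def2-SVP. The transition state is early in both members, and the two members are about the same in the mean share of their change in bond order that the two forming bonds have made and the charge on C3, all at the transition state. At the transition state of the trifluoromethyl member, C9-C6 and C3-C8 are about equally far along. How evenly the two bonds change is given by the synchronicity: the synchronicity at the transition state of the methylthio member, 0.75, is smaller than that at the transition state of the trifluoromethyl member, 0.85.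

The step ends in the ring products `C=C[C@@H]1C(C(F)(F)F)=C(C)CN1C` and `C=C[C@@H]1C(SC)=C(C)CN1C`, and the reaction energy in electronic energy between the separate, relaxed molecules of the two sides at ωB97M-V/def2-TZVP//B3LYP-D3(BJ)/def2-SVP in the gas phase for the methylthio member, -83.8 kcal/mol, is higher than that for the trifluoromethyl member, -87.2 kcal/mol.

The two alkyne carbons come next. At C8, the atom with the varied group, the charge on C8 at the transition state of the methylthio member, -0.28 e, is more negative than that at the transition state of the trifluoromethyl member, -0.18 e. The neighbouring alkyne carbon is the one that bears the methyl group: the charge on C6 at the transition state of the methylthio member, -0.09 e, is more negative than that at the transition state of the trifluoromethyl member, 0.00 e.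

Does the charge on C6 go along with the barrier here?

In this pair the lower barrier in electronic energy above the separated molecules at ωB97M-V/def2-TZVP//B3LYP-D3(BJ)/def2-SVP in the gas phase goes with the more positive charge on C6 at the transition state.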